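Which groups sit on or next to the reacting atoms in `C[Si](C)(C)[C:8](C)=[C:5]=O.[CH2:6]=[O:4]>>C[Si](C)(C)[C@@:8]1(C)[C:5](=O)[O:4][CH2:6]1`? In the ketene, C8 bears a methyl group and a trimethylsilyl group and has no hydrogen. Its double bond runs to C5, and C5 has a second double bond, to an unlabelled oxygen. The silicon carries three methyl groups of its own. The other molecule is formaldehyde: C6 bears two hydrogens and a double bond to O4, and O4 has no other neighbour. No atom in either molecule carries a formal charge.

Which atoms end up joined? In the product, C8 is bonded to C6, and C5 is bonded to O4. Walking round the ring from C8, one meets C5, then O4, then C6, and then C8 again. The product as drawn is thus a lactone with a four-membered ring. The carbon of formaldehyde goes to C8, and its oxygen goes to C5.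

What has to change in the bonds? Two bonds form, C8-C6 and C5-O4. C8-C5 drops to a single bond, and C6-O4 drops to a single bond. The double bond from C5 to the unlabelled oxygen stands in the product too, so C5 is the carbonyl carbon of the lactone. The methyl and trimethylsilyl groups stay on C8. In the product C8 bears four different groups, the methyl group, the trimethylsilyl group, C5 and C6, and it is drawn as a stereocentre of one configuration.

How high is the barrier of this step?

Energies are electronic, at B3LYP-D3(BJ)/def2-SVP; the barrier is counted from the complex of the two partners; each number in a solvent rests on single points at the gas-phase geometries and is set against the gas phase; 0.5 kcal/mol or less counts as about the same. The calculation gives a barrier of 31.7 kcal/mol in the gas phase. The conductor-like model lowers the barrier by 3.2 kcal/mol in acetonitrile and lowers it by 1.7 kcal/mol in toluene. SMD lowers the barrier by 3.4 kcal/mol in acetonitrile and lowers it by 2.0 kcal/mol in toluene. Which of the two continuum models is used, the conductor-like one or SMD, moves the barrier by no more than 0.5 kcal/mol for either solvent.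

Which atoms does the change of bonding touch?

By charge is meant the IAO charge. The labelled atoms are C8 and C5 of the ketene and C6 and O4 of formaldehyde: at them C8-C6 and C5-O4 form, and C8-C5 and C6-O4 each drop to a single bond. The labelled atoms bear 0.21 e more charge, whatever its sign, at the transition state than at the reactant end of the path. Of every 100 steps computed alike whose labelled atoms bear over 0.10 e more charge, signs aside, at the transition state, acetonitrile in the conductor-like model lowers the barrier in 64, leaves it about the same in 20 and raises it in 16: this step is one of the 64 with the lower barrier; in SMD acetonitrile lowers this step's barrier.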